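Start with the groups, class, and read them off this drawing: `CC(C)/[CH:7]=[S+:9]/[O-:5].CC(C)(C)[C:6]#[CH:1]>>CC(C)[C@H:7]1[S:9][O:5][C:6](C(C)(C)C)=[CH:1]1`. C7 carries an isopropyl group and one hydrogen, and it is double-bonded to S9, which also holds O5. In the other molecule, C6 carries a tert-butyl group, while its neighbour C1 carries a single hydrogen. The two ends of that triple bond therefore differ: one holds a carbon group, the other a hydrogen. S9 is drawn with a positive charge and O5 with a negative one. Partner A is `CC(C)/[CH:7]=[S+:9]/[O-:5]`, which bears O5, C7 and S9, and partner B is `[CH:1]#[C:6]C(C)(C)C`, which bears C1 and C6. The step drawn here, read from left to right, is a 1,3-dipolar cycloaddition of a sulfine (a thiocarbonyl oxide) to an alkyne.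

What has to happen? Look at the product: C7 is now joined to C1 and O5 to C6, so two bonds form and a ring of five atoms closes, running C7, S9, O5, C6, C1. C7-S9 drops to a single bond. C1-C6, drawn triple on the left, is drawn double on the right. The formal charges on S9 and O5 are gone. Each new bond has a branched group at one of its ends: the isopropyl group at C7, the tert-butyl group at C6.

That leaves you with several open questions. How long are the two new bonds at the saddle point? Does one run ahead of the other? Which partner hands over electrons, and what does it cost to bend each partner into shape? How high is the barrier, and where does the step end? Take them in turn.

Go to the saddle point. There the optimised structure has lengths of 2.12 Å for C7-C1 and 2.39 Å for O5-C6 at the transition state. Beside those lengths stand C7-C1 measuring 1.51 Å at the product end of the path and O5-C6 measuring 1.37 Å. The two contacts join different elements, so turn to bond orders. The bond orders are of Wiberg's kind, in the IAO basis and the charges are IAO charges, at B3LYP-D3(BJ)/def2-SVP. Which new bond has come further? The bond order of C7-C1 at the transition state, 0.39, is larger than that of O5-C6, 0.22. Counted as progress, C7-C1 has covered 38% of the way to its product bond order at the transition state, and O5-C6 has covered 21% of the way to its product bond order. What about the sequence? Along the path C7-C1 changes before O5-C6, and the path has a single stage. Where between reactants and product does the saddle point lie? The two forming bonds have made 30% of their change in bond order on average at the transition state, and the transition state is early.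

And the old bonds at that point? The calculation finds a C7-S9 bond order of 1.32 at the transition state, a C1-C6 bond order of 2.49 and an S9-O5 bond order of 1.15. Which partner gives electrons? Partner B has given up 0.07 e of charge at the transition state, and partner A has taken up 0.07 e of charge at the transition state.

Energies come next, and they need their convention. Barriers are counted from the separated molecules; unless something else is named they are given in free energy (low modes after Grimme, 1 atm), in the gas phase, at ωB97M-V/def2-TZVP//B3LYP-D3(BJ)/def2-SVP. What does the bending cost? The electronic distortion energy of partner A at B3LYP-D3(BJ)/def2-SVP in the gas phase, 12.8 kcal/mol, is larger than that of partner B, 9.6 kcal/mol. The 12.8 kcal/mol of electronic energy to distort partner A, the 9.6 kcal/mol of electronic energy to distort partner B and the electronic interaction energy of -13.9 kcal/mol between them add up to the barrier of 8.5 kcal/mol in electronic energy above the separated molecules at B3LYP-D3(BJ)/def2-SVP in the gas phase.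

Now, how high is the barrier under the convention you just heard? The calculation gives a 34.0 kcal/mol barrier in free energy (low modes after Grimme, 1 atm) above the separated molecules at ωB97M-V/def2-TZVP//B3LYP-D3(BJ)/def2-SVP in the gas phase. And where does the step end? It ends with a -36.8 kcal/mol reaction energy in free energy (low modes after Grimme, 1 atm) between the separate, relaxed molecules of the two sides at ωB97M-V/def2-TZVP//B3LYP-D3(BJ)/def2-SVP in the gas phase.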